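In the reaction `[H]/N=[CH:1]/[C:3](=[O:8])[C:9](N)=O>>[O+:8]#[C-:3].[H]/N=[CH:1]/[C:9](N)=O`, C9-C3 and C3-C1 are the bonds to break and C9-C1 is the new bond to make. Sorted by what happens to the bonds, this step stands with steps that start from one molecule, from two public data sets, recomputed alike, in which likewise a carbon-carbon bond forms, two carbon-carbon bonds break and a carbon-oxygen double bond becomes a triple bond. For the class it counts which bonds change and which of them share an atom, nothing else in the molecule; no member has more than 10 non-hydrogen atoms. The reactant is an open chain of three carbons, C1, C3 and C9. C1 is the imine carbon: it carries one hydrogen and a double bond to a nitrogen that bears a hydrogen of its own. C3, the middle carbon, is a ketone carbon, double-bonded to O8 and single-bonded to C1 and C9. C9 is the carbon of a primary amide group, with its own oxygen and an amino group. C3 leaves the chain with O8 as its only partner. C3-O8 rises to a triple bond, and the diatomic product, carbon monoxide, is drawn with a formal negative charge on C3 and a formal positive charge on O8. The new bond C9-C1 joins the imine carbon directly to the amide carbon in the second product. At the saddle point, C1, C3 and C9 form a three-membered ring, and O8 lies outside it. The geometries come from B3LYP-D3(BJ)/def2-SVP; the barriers, electronic energies in the gas phase, count from the minimum at the reactant end of the path. This step's barrier reads 72.9 kcal/mol at B3LYP/def2-SVP and 72.6 kcal/mol at B3LYP-D3(BJ)/def2-SVP, a move by -0.3 kcal/mol. For that change the class's median is -0.8 kcal/mol over 37 steps computed alike; eight of ten lie between -1.5 kcal/mol and 0.0 kcal/mol; this step lies inside that span. What carries over to a next step computed alike is the barrier at B3LYP/def2-SVP plus the class's median, with an allowance of 0.8 kcal/mol, as an estimate of the barrier at B3LYP-D3(BJ)/def2-SVP: of the steps counted, eight of ten or more bear that out. Taken as it is, this step's barrier at B3LYP/def2-SVP misses the one at B3LYP-D3(BJ)/def2-SVP by 0.3 kcal/mol; the class's median added gives a sum of 72.1 kcal/mol, 0.5 kcal/mol away: within the allowance; here the barrier at B3LYP/def2-SVP taken as it is lies nearer than the sum. This step belongs to the 37 steps counted.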